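`FC(F)(F)Oc1ccc[c:4]([N:9]=[N+:6]=[N-:5])[n:3]1`

Look at the pyridine ring and two groups stand out, one on either side of the ring nitrogen N3. On one side, the ring carbon C4 carries an azido group, a chain of three nitrogens attached through N9, running on through the middle atom N6 to the terminal N5. On the other side of N3, the neighbouring ring carbon carries a trifluoromethoxy group, attached through its oxygen. The other three ring carbons each carry a hydrogen, and N3 itself has no substituent. As drawn, the azido chain has a formal plus charge on N6 and a formal minus charge on N5. The starting material is `FC(F)(F)Oc1ccc[c:4]([N:9]=[N+:6]=[N-:5])[n:3]1`.

This reaction needs no second molecule. The terminal N5 of the chain bonds to the ring nitrogen N3, and N3-N5 forms as the one new bond. No bond breaks in the drawing. C4-N9 gains double-bond character. N6-N5 stays in place as a link between two nitrogens, now inside a ring. The product is `FC(F)(F)Oc1ccc[c:4]2[n:9][n:6][n:5][n:3]12`, and its formal charges are gone. Its new five-membered ring holds one carbon and four nitrogens: C4, N9, N6, N5 and N3. That ring shares the atoms C4 and N3 with the old six-membered ring, so the product is a fused pair of rings. N3 now has three ring bonds, and C4 has no group pointing outward from the ring system. The trifluoromethoxy group stays on its carbon, and that carbon and N5 are both bonded to N3 in the product.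

As drawn, this reaction is an azide-tetrazole ring closure; a card of that class is counted over 40 such reactions that we have computed ourselves, each with a path that joins its two ends; all of them start from a 2-azidopyridine with a group at position 6. At ωB97M-V/def2-TZVP//B3LYP-D3(BJ)/def2-SVP in the gas phase, all energies are electronic; a barrier counts from the minimum at the reactant end of the path. The card's median barrier is 20.2 kcal/mol, and eight of ten of its barriers lie between 19.6 kcal/mol and 22.3 kcal/mol. With each member left out in turn, the median of the others misses its barrier by 0.9 kcal/mol on the mean and comes within two kcal/mol for 88% of them. Left out in its turn, this reaction is given 20.2 kcal/mol. Computed for this reaction itself, the barrier is 24.8 kcal/mol. Against the card's middle eight tenths this barrier lies over the span's upper end. The estimate missed by 4.6 kcal/mol, too low; that is larger than the card's mean error of 0.9 kcal/mol. At the saddle point, for N3-N5 the card's middle eight tenths run from 1.89 Å to 1.98 Å, the card's estimate is 1.96 Å, the calculated length 1.84 Å. The saddle point is central, judged by how far the bond changes have come.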